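In `C[N-:6][N+:1]#[C:5]C(F)(F)F.N#CC[CH:8]=[CH2:7]>>C[N:6]1[N:1]=[C:5](C(F)(F)F)[C@H:8](CC#N)[CH2:7]1` a trifluoromethyl group sits on C5, a methyl group sits on N6, and C8 carries a methylene group that bears a cyano group, while C7 is the unsubstituted methylene end of a double bond. The step drawn here, read from left to right, is a 1,3-dipolar cycloaddition of a nitrile imine to an alkene.

What are the two partners? `C[N-:6][N+:1]#[C:5]C(F)(F)F` is the nitrile imine: an open chain in which N6 is joined to N1, and N1 is joined to C5 by a triple bond. N6 bears the negative formal charge and N1 the positive one, and N1 itself bears no substituent. `[CH2:7]=[CH:8]CC#N` is the alkene, with its double bond between C8 and C7 at one end of a chain of four carbons, the nitrile carbon included. The cyano group is attached to the methylene group next to C8.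

Which bonds change? Two bonds form: C5-C8 and N6-C7. Each end of the chain N6, N1, C5 meets one carbon of the double bond. C5, with its trifluoromethyl group, bonds to C8, the alkene carbon with the side chain, and N6, with its methyl group, bonds to the methylene end C7. C8-C7 drops to a single bond. C5-N1 drops to a double bond. No bond breaks as drawn: every pair of atoms joined in the partners stays joined in the product.

What does the product look like? `C[N:6]1[CH2:7][C@@H:8](CC#N)[C:5](C(F)(F)F)=[N:1]1` contains a five-membered ring, and reading round it gives N6, N1, C5, C8, C7 and back to N6. The formal charges drawn on the nitrile imine are gone, and the double bond of the ring lies between N1 and C5. The methyl group stays on N6 and the trifluoromethyl group on C5, which now stands next to C8. C8 carries a hydrogen and the side chain and is drawn as a stereocentre with one defined configuration. C7 is a ring methylene between C8 and N6. The cyano group stands outside the ring, drawn as it was in the alkene.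

Energies are electronic, at B3LYP-D3(BJ)/def2-SVP in the gas phase, counted from the complex of the two partners; how far a bond has come means the share made of its change in Wiberg bond order between the path's two ends. 7.7 kcal/mol up to the saddle point, -65.9 kcal/mol from end to end of the path. At the saddle point C5-C8 measures 2.37 Å (bond order 0.23) and N6-C7 measures 2.42 Å (bond order 0.21).

There the two forming bonds have come 22% of their way on the mean; in its class, 273 steps computed alike, the median is 23% and eight of ten lie between 19% and 26%: this step lies inside that span. These steps split at their median reaction energy, -56.0 kcal/mol: the more downhill half has its saddle points at a median of 22%, the other half at 25%: in this class the bonds have come less far at the saddle points of the more downhill steps; this step is of the more downhill half. Over 87 classes computed alike the classes' saddle points lie at a median of 27% in the most downhill third of the classes, by their median reaction energies (-107.9 kcal/mol to -31.5 kcal/mol), of 39% in the middle third and of 51% in the third at the uphill end (-9.5 kcal/mol to +39.7 kcal/mol); this step's class, at -56.0 kcal/mol, stands in the first third; for related steps textbooks know this direction, the more downhill the earlier the saddle point, as the Hammond postulate. A next step of this step's class has 4 points to allow for around the class's median: eight of ten or more of its steps keep within that; less far the more downhill that next step is.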